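The one bond that has to be made in `CC[C:5](/[CH:8]=[N:4]/C(C)C)=[N+:1]=[N-:6]>>CC[c:5]1[cH:8][n:4](C(C)C)[n:6][n:1]1` is N4-N6, and none has to be broken outright. Take the reactant atom by atom. C5 carries the ethyl group and is doubly bonded to N1, the central nitrogen of the diazo group, which bears the formal positive charge. N6 is the terminal nitrogen of that group and bears the formal negative charge. C5 is also bonded to C8, a carbon with one hydrogen, and C8 is doubly bonded to N4, the imine nitrogen that carries the isopropyl group. So the chain runs N6, N1, C5, C8, N4, an open string of five atoms with a nitrogen at each end. Joining those two end atoms closes a five-membered ring. On the product side, N4 keeps its isopropyl group, C5 its ethyl group and C8 its hydrogen, and the ring holds three nitrogens in a row: N4, N6 and N1. Written with alternating bonds, C8-C5 rises to a double bond, and N4-C8 and C5-N1 each drop to a single bond. The formal charges of the diazo group are gone in the product.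

The step drawn here, read from left to right, is a ring closure of an alpha-diazoimine to a 1,2,3-triazole. The path has a single stage. For what comes next, energies are given in electronic energy at B3LYP-D3(BJ)/def2-SVP in the gas phase and a barrier is counted from the minimum at the reactant end of the path, unless something else is named. By bond order is meant the Wiberg bond order in the IAO basis, by charge the IAO charge.

The bond to watch is N4-N6. What do the energy and the distance between these two atoms look like near the start of the stretch in which the bonds change? 1% of the way along the stretch of the path in which the bonds change, the electronic energy at B3LYP-D3(BJ)/def2-SVP in the gas phase lies 5.7 kcal/mol above the minimum at the reactant end of the path; N4-N6 measures 2.63 Å (bond order 0.14). Look again at N4 and N6. 30% of the way along that stretch, the energy lies at 7.3 kcal/mol; N4-N6 measures 2.29 Å (bond order 0.31). The point at 30% of that stretch is not the path's end: its energy stands 32.2 kcal/mol above the minimum at the product end of the path. The step has a reaction energy of -24.9 kcal/mol between the minima at the two ends of the path, in electronic energy at B3LYP-D3(BJ)/def2-SVP in the gas phase.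

How high is the barrier to closing N4-N6? The climb comes out as a 7.3 kcal/mol barrier above the minimum at the reactant end of the path, in electronic energy at B3LYP-D3(BJ)/def2-SVP in the gas phase. Beside it stands a 9.2 kcal/mol barrier above the minimum at the reactant end of the path, in electronic energy at ωB97M-V/def2-TZVP//B3LYP-D3(BJ)/def2-SVP in the gas phase.

Where does the transition state lie? 30% of the stretch of the path in which the bonds change lies before the transition state. How far has the forming bond N4-N6 come at the transition state? Early or late is judged here by the bond order: the forming bond has come 20% of its way at the transition state (early under 40%, late over 60%), which makes it early; the place on the way, in per cent of the stretch, is a second measure. And where along the stretch does N4-N6 reach the midpoint of its change? N4-N6 reaches half of its change at 62% of the stretch of the path in which the bonds change.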